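`CC[C:7]#[N+:5][CH2-:1].COC(=O)O[CH:8]=[CH2:2]`

An ethyl group sits on C7 of `CC[C:7]#[N+:5][CH2-:1]`, and the chain runs from C7 through N5 to C1, a methylene carbon with the formal negative charge beside the formal positive charge on N5. In `COC(=O)O[CH:8]=[CH2:2]`, C8 bears the oxygen of a methyl carbonate group and C2 is the terminal methylene carbon. The drawn product is `CC[C:7]1=[N:5][CH2:1][C@@H:8](OC(=O)OC)[CH2:2]1`. Its new bonds are C7-C2 and C1-C8. The product holds a five-membered ring with one nitrogen atom.

The step drawn here, read from left to right, is a 1,3-dipolar cycloaddition of a nitrile ylide to an alkene.

The forecaster reasoned that the oxygen on C8 makes this alkene a mismatched, electron-rich partner for a strongly nucleophilic dipole. It reasoned that the barrier should lie above those of activated alkenes. The ethyl group on C7 should add further resistance. The forecaster also reasoned that a high-energy dipole exchanging its pi system and the alkene pi bond for two carbon-carbon sigma bonds should release much energy.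

For the numbers that come next, energies are given in electronic energy at ωB97M-V/def2-TZVP//B3LYP-D3(BJ)/def2-SVP in the gas phase and a barrier is counted from the separated molecules, unless something else is named. The calculation finds a barrier of 5.7 kcal/mol above the separated molecules, in electronic energy at ωB97M-V/def2-TZVP//B3LYP-D3(BJ)/def2-SVP in the gas phase. The blind forecast of 13.0 kcal/mol for the barrier in electronic energy above the separated molecules at ωB97M-V/def2-TZVP//B3LYP-D3(BJ)/def2-SVP in the gas phase was 7.3 kcal/mol too high.

The same saddle point can be described by other kinds of energy. The next kind brings a barrier of 6.8 kcal/mol above the separated molecules, in electronic energy with zero-point energy at ωB97M-V/def2-TZVP//B3LYP-D3(BJ)/def2-SVP in the gas phase. The enthalpy of activation is the heat content of the saddle point minus that of the separated molecules, with vibrational and thermal terms included. For this quantity the saddle point has a barrier of 6.3 kcal/mol above the separated molecules, in enthalpy at ωB97M-V/def2-TZVP//B3LYP-D3(BJ)/def2-SVP in the gas phase. Going from electronic energy to enthalpy at B3LYP-D3(BJ)/def2-SVP in the gas phase moves the barrier, counted from the separated molecules, by 0.6 kcal/mol: the two values count as about the same. Free energy brings a barrier of 18.8 kcal/mol above the separated molecules, in free energy (harmonic, 1 atm) at ωB97M-V/def2-TZVP//B3LYP-D3(BJ)/def2-SVP in the gas phase. The low modes can be treated differently, which yields a barrier of 19.9 kcal/mol above the separated molecules, in free energy (low modes after Grimme, 1 atm) at ωB97M-V/def2-TZVP//B3LYP-D3(BJ)/def2-SVP in the gas phase. A change of standard state in the harmonic treatment leads to a barrier of 16.9 kcal/mol above the separated molecules, in free energy (harmonic, 1 M) at ωB97M-V/def2-TZVP//B3LYP-D3(BJ)/def2-SVP in the gas phase. Applying both changes, the calculation arrives at a barrier of 18.1 kcal/mol above the separated molecules, in free energy (low modes after Grimme, 1 M) at ωB97M-V/def2-TZVP//B3LYP-D3(BJ)/def2-SVP in the gas phase.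

The level of theory is the next thing to vary. The barrier in electronic energy above the separated molecules in the gas phase, always with the saddle point and the minima on both sides as optimised at B3LYP-D3(BJ)/def2-SVP, comes to 2.9 kcal/mol at B3LYP-D3(BJ)/def2-SVP, 4.7 kcal/mol at B3LYP-D3(BJ)/def2-TZVP, 4.6 kcal/mol at M06-2X/6-311+G(d,p) and 5.7 kcal/mol at ωB97M-V/def2-TZVP. For the first comparison, set against B3LYP-D3(BJ)/def2-SVP, B3LYP-D3(BJ)/def2-TZVP//B3LYP-D3(BJ)/def2-SVP raises the barrier, counted from the separated molecules, by 1.8 kcal/mol; both barriers are in electronic energy in the gas phase. For the second, set against B3LYP-D3(BJ)/def2-SVP, M06-2X/6-311+G(d,p)//B3LYP-D3(BJ)/def2-SVP raises the barrier, counted from the separated molecules, by 1.7 kcal/mol; both barriers are in electronic energy in the gas phase.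

The step leads to the product. The path ends with a reaction energy that comes to -73.9 kcal/mol between the minima at the two ends of the path, in electronic energy at ωB97M-V/def2-TZVP//B3LYP-D3(BJ)/def2-SVP in the gas phase. The geometry's own level gives a reaction energy that comes to -64.3 kcal/mol between the minima at the two ends of the path, in electronic energy at B3LYP-D3(BJ)/def2-SVP in the gas phase. The separated species give a reaction energy that comes to -80.5 kcal/mol between the separate, relaxed molecules of the two sides, in electronic energy at ωB97M-V/def2-TZVP//B3LYP-D3(BJ)/def2-SVP in the gas phase. The blind forecast of -62.0 kcal/mol for the reaction energy in electronic energy between the separate, relaxed molecules of the two sides at ωB97M-V/def2-TZVP//B3LYP-D3(BJ)/def2-SVP in the gas phase was 18.5 kcal/mol too high.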